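Notes to self on the fragmentation of `[CH2:4]=[C:8](N)[CH:6](C)[CH:9](C)[NH:3]C`.

Start with the ring. Going round the reacting atoms: H3 sits on N3, N3 is bonded to C9, C9 to C6, C6 to C8, C8 is double-bonded to C4, and C4 is the methylene end that has to pick up H3. That closes a ring of six atoms at the transition state. With labels the reactant is `C[NH:3][CH:9](C)[CH:6](C)[C:8](N)=[CH2:4]`, and the whole change is `C[NH:3][CH:9](C)[CH:6](C)[C:8](N)=[CH2:4]>>C/[CH:6]=[C:8](/N)[CH3:4].C/[N:3]=[CH:9]\C`.

What has to happen, read off the drawings. C4-H3 forms. N3-H3 breaks. C9-C6 breaks, and that is what cuts the molecule into two pieces. Around these three, the remaining ring bonds shift: C9-N3 rises to a double bond, C8-C6 rises to a double bond, and C4-C8 drops to a single bond. The products are the enamine `C/[CH:6]=[C:8](\[CH3:4])N`, which carries the new methyl group made from C4 and the former H3, and the imine `C/[CH:9]=[N:3]\C`. The amino group stays on C8 throughout, and the methyl groups on N3, C9 and C6 are spectators.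

Questions to carry along the path. Where in the stretch of bond changes does the transition state lie? How do the two bonds to H3 stand against each other there? Does the path have any stop on the way? How high is the climb?

Conventions, so I do not mix things up later: unless something else is named, an energy here is an electronic energy at B3LYP-D3(BJ)/def2-SVP in the gas phase, and a barrier is counted from the minimum at the reactant end of the path. Also, the charges are IAO charges and the bond orders are of Wiberg's kind, in the IAO basis.

Walking from the reactant end. The thing to look at in the ring is where H3 sits between N3 and C4, and how long C9-C6 is. In the calculation, at 26% of the stretch of the path in which the bonds change the electronic energy at B3LYP-D3(BJ)/def2-SVP in the gas phase is 24.6 kcal/mol above the minimum at the reactant end of the path, with C4-H3 at 1.85 Å (bond order 0.09), N3-H3 at 1.05 Å (0.80), C9-C6 at 2.01 Å (0.69).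

Next thing to look for is the top. On its location, the transition state lies at 48% of the stretch of the path in which the bonds change. Looking at the ring right there, at 48% of the stretch of the path in which the bonds change the electronic energy at B3LYP-D3(BJ)/def2-SVP in the gas phase is 38.2 kcal/mol above the minimum at the reactant end of the path, with C4-H3 at 1.39 Å (bond order 0.45), N3-H3 at 1.32 Å (0.44), C9-C6 at 2.20 Å (0.39). For the hydrogen transfer, at the transition state, N3-H3 and C4-H3 are about equally far along. As an overall placement, judged by how far the bond changes have come, the transition state is central.

It helps to note a marker for each of the three bonds. For the new bond to hydrogen, C4-H3 reaches half of its change at 49% of the stretch of the path in which the bonds change. For the old one, N3-H3 reaches half of its change at 48% of that stretch. For the carbon-carbon bond, C9-C6 reaches half of its change at 44% of that stretch.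

On the question of a stop on the way, the path has a single stage.

Now the product side. Look again at H3, this time for its distance to N3, and at the gap between C9 and C6. On this side, at 76% of the stretch of the path in which the bonds change the electronic energy at B3LYP-D3(BJ)/def2-SVP in the gas phase is 24.4 kcal/mol above the minimum at the reactant end of the path, with C4-H3 at 1.12 Å (bond order 0.84), N3-H3 at 1.82 Å (0.09), C9-C6 at 2.45 Å (0.11).

Last, the height of the climb. The path itself has a barrier of 38.2 kcal/mol in electronic energy above the minimum at the reactant end of the path at B3LYP-D3(BJ)/def2-SVP in the gas phase. A single-point energy on the same geometries yields a barrier of 46.4 kcal/mol in electronic energy above the minimum at the reactant end of the path at ωB97M-V/def2-TZVP//B3LYP-D3(BJ)/def2-SVP in the gas phase.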